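Look at `C[C@@]1(C2CC2)C[C@:2]2(C)[N:1]=[CH:8][C@H:3]1[N:5]=[N:7]2` and start with what sits around the reacting atoms. C2 carries a methyl group and is bonded to N1, N7 and a methylene. C3 carries a hydrogen and is bonded to N5, C8 and a ring carbon that bears a methyl group and a cyclopropyl group. That same ring carbon is the other neighbour of the methylene. What links C2 and C3, then? Three bridges of two atoms each: N1 and C8, N7 and N5, and the methylene with its substituted neighbour. Any two of these bridges make a ring of six atoms with C2 and C3.

Which bonds must change? C2-N7 breaks and N5-C3 breaks, and N7 and N5 leave as `N#N`. C2-N1 rises to a double bond, C3-C8 rises to a double bond, and C8-N1 drops to a single bond. What stays behind is the six-membered ring of `CC1=NC=C[C@](C)(C2CC2)C1`, which still holds the carbon with the methyl and cyclopropyl groups.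

You now have two open questions. How high is the barrier to this loss of nitrogen? And how far does that number differ from one level to another? The saddle point and the minima on both sides were optimised at B3LYP-D3(BJ)/def2-SVP, and B3LYP-D3(BJ)/def2-TZVP and PBE0-D3(BJ)/def2-SVP are single points on those geometries. The level is B3LYP-D3(BJ)/def2-SVP in the gas phase and the energies are given in electronic energy, unless something else is named; a barrier is counted from the reactant at its lowest located minimum.

Take the shifts before the barriers. What does the other basis set do? Set against B3LYP-D3(BJ)/def2-SVP, B3LYP-D3(BJ)/def2-TZVP//B3LYP-D3(BJ)/def2-SVP lowers the barrier, counted from the reactant at its lowest located minimum, by 1.4 kcal/mol, both in electronic energy in the gas phase. And what does the other functional do, on the original basis set? Set against B3LYP-D3(BJ)/def2-SVP, PBE0-D3(BJ)/def2-SVP//B3LYP-D3(BJ)/def2-SVP raises the barrier, counted from the reactant at its lowest located minimum, by 3.5 kcal/mol, both in electronic energy in the gas phase.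

Where, then, does the saddle point stand at each level? The barrier in electronic energy above the reactant at its lowest located minimum in the gas phase, always with the saddle point and the minima on both sides as optimised at B3LYP-D3(BJ)/def2-SVP, comes to 8.9 kcal/mol at B3LYP-D3(BJ)/def2-SVP, 7.5 kcal/mol at B3LYP-D3(BJ)/def2-TZVP and 12.4 kcal/mol at PBE0-D3(BJ)/def2-SVP.

Now the two sides of the reaction, in the same order of levels. What separates the relaxed reactant from the relaxed products? You start from a -32.7 kcal/mol reaction energy in electronic energy between the separate, relaxed molecules of the two sides at B3LYP-D3(BJ)/def2-SVP in the gas phase. Next comes a -38.8 kcal/mol reaction energy in electronic energy between the separate, relaxed molecules of the two sides at B3LYP-D3(BJ)/def2-TZVP//B3LYP-D3(BJ)/def2-SVP in the gas phase. The third entry is a -24.8 kcal/mol reaction energy in electronic energy between the separate, relaxed molecules of the two sides at PBE0-D3(BJ)/def2-SVP//B3LYP-D3(BJ)/def2-SVP in the gas phase.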